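In `CC[C:7]#[N+:1][CH2-:5].CS[C:2](C)=[CH2:4]>>CC[C:7]1=[N:1][CH2:5][CH2:4][C@@:2]1(C)SC`, two bonds have to be made, C7-C2 and C5-C4. The step drawn here, read from left to right, is a 1,3-dipolar cycloaddition of a nitrile ylide to an alkene. The nitrile ylide `[CH2-:5][N+:1]#[C:7]CC` is a chain of three atoms, C7, N1 and C5. C7 carries an ethyl group and is triple-bonded to N1, N1 bears the formal positive charge, and C5 is a methylene end with the formal negative charge. The alkene `[CH2:4]=[C:2](C)SC` has its double bond between C2 and C4. C2 carries a methyl group and a methylthio group, and C4 is an unsubstituted methylene end. The ethyl-bearing end of the ylide joins the substituted alkene carbon, and the two methylene ends join each other. C2-C4 drops to a single bond, and the link between C7 and N1 goes from triple to double as drawn. The product `CC[C:7]1=[N:1][CH2:5][CH2:4][C@@:2]1(C)SC` is a neutral ring of five atoms with a carbon-nitrogen double bond in it, and C2 is now a stereocentre bearing C7, C4, the methyl group and the methylthio group.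

Electronic energies in the gas phase, barriers from the separated molecules; both levels on geometries from B3LYP-D3(BJ)/def2-SVP. This step's barrier is 2.2 kcal/mol at B3LYP-D3(BJ)/def2-SVP and 4.5 kcal/mol at B3LYP-D3(BJ)/def2-TZVP: it moves by +2.3 kcal/mol. Among the 250 steps of its class computed alike the median move is +1.9 kcal/mol; between +1.4 kcal/mol and +2.6 kcal/mol lie eight of ten: this step lies inside that span. For a next step computed alike expect the barrier at B3LYP-D3(BJ)/def2-TZVP within 0.7 kcal/mol of its barrier at B3LYP-D3(BJ)/def2-SVP plus the class's median: in eight of ten cases or more a counted step stayed within the allowance. The bare distance between this step's two barriers is 2.3 kcal/mol; counting the median in, the sum is 4.1 kcal/mol, the distance 0.4 kcal/mol: within the allowance. None of the 250 steps counted is this step.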